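Start with what you can read off the drawing, `O=[c:1]1[o:6][c:5](-c2cccc(-c3cccc(C(F)(F)F)c3)c2)[n:9][s:8]1>>O=[C:1]=[O:6].FC(F)(F)c1cccc(-c2cccc([C:5]#[N+:9][S-:8])c2)c1`. C1 carries the exocyclic oxygen of a carbonyl group and stands between O6 and S8 in a five-membered ring. C5 stands between O6 and N9 and carries the biaryl group, whose outer ring bears the trifluoromethyl group. N9 is bonded to S8, and that bond closes the ring. As drawn, from left to right, this step is a loss of carbon dioxide from a 1,3,4-oxathiazol-2-one to a nitrile sulfide. Which bonds change? You can see that two ring bonds break, C5-O6 and S8-C1. On the right of the arrow, C1-O6 rises to a double bond in carbon dioxide, and C5-N9 stands as a triple bond in the nitrile sulfide, with S8 bonded to N9.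

Now ask what you would forecast from these structures alone. The forecaster reasoned that the stretching of two single bonds would be only partly repaid by the strengthening pi system of the fragments. That balance should fix the height of the barrier. The forecaster thought S8-C1 long and weak. The forecaster argued that sulfur could tolerate the negative character developing on it. C5-O6 was thought to be stronger, and it should resist stretching until nitrilium character built at C5. S8-C1 should lengthen first, and C5-O6 should then follow. Both bonds should break through a single transition state with no intermediate, so the path would run in one stage. With both bonds stretched and the fragments still bent, the transition state should sit midway.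

Now walk along the path. What follows is electronic energy at B3LYP-D3(BJ)/def2-SVP in the gas phase wherever nothing else is named, with each barrier counted from the minimum at the reactant end of the path. The charges are IAO charges and the bond orders are of Wiberg's kind, in the IAO basis. Put your finger on C5-O6 and S8-C1: at 2% of the stretch of the path in which the bonds change the electronic energy at B3LYP-D3(BJ)/def2-SVP in the gas phase is 6.0 kcal/mol above the minimum at the reactant end of the path, with C5-O6 at 1.45 Å (bond order 0.96), S8-C1 at 1.85 Å (0.98).

Where does the transition state lie? The transition state comes at 48% of the stretch of the path in which the bonds change. Look at C5-O6 and S8-C1 once more: at 48% of the stretch of the path in which the bonds change the electronic energy at B3LYP-D3(BJ)/def2-SVP in the gas phase is 33.9 kcal/mol above the minimum at the reactant end of the path, with C5-O6 at 2.05 Å (bond order 0.27), S8-C1 at 2.19 Å (0.52).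

How high is the barrier? The calculation gives a 33.9 kcal/mol barrier in electronic energy above the minimum at the reactant end of the path at B3LYP-D3(BJ)/def2-SVP in the gas phase, and next to it stands a 41.5 kcal/mol barrier in electronic energy above the minimum at the reactant end of the path at ωB97M-V/def2-TZVP//B3LYP-D3(BJ)/def2-SVP in the gas phase. The blind forecast of 32.0 kcal/mol for the barrier in electronic energy above the minimum at the reactant end of the path at B3LYP-D3(BJ)/def2-SVP in the gas phase came out 1.9 kcal/mol too low, which counts as a hit.

And where does that place the saddle point on the way from reactant to product? The blind forecast that the transition state would be central does not hold: judged by how far the bond changes have come, the transition state is late.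

Do C5-O6 and S8-C1 change together, or one after the other? The forecast that S8-C1 would change before C5-O6 along the path does not hold: along the path S8-C1 lags behind C5-O6. How far apart are they? C5-O6 is half changed at 32% of the stretch of the path in which the bonds change, and S8-C1 is half changed at 48% of that stretch. At the transition state, C5-O6 is further along than S8-C1.

How many stages does the path have? The blind forecast that the path would run in one stage holds: the path has a single stage.

Finally, the point at 48% of the stretch of the path in which the bonds change is not the path's end: its energy stands 25.5 kcal/mol above the minimum at the product end of the path. The step as drawn has an 8.4 kcal/mol reaction energy in electronic energy between the minima at the two ends of the path at B3LYP-D3(BJ)/def2-SVP in the gas phase. This step's reaction energy is better taken from ωB97M-V/def2-TZVP, which on the same geometries gives +17.5 kcal/mol.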